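`[F:6][C:1][F:8].CC(C)[C:7]#[C:5]c1ccccc1`

As drawn, two fluorine atoms, F6 and F8, sit on C1 of the carbene `[F:6][C:1][F:8]`, the only carbon of that molecule, which carries no hydrogen. The alkyne `CC(C)[C:7]#[C:5]c1ccccc1` has its triple bond between C5 and C7: C5 bears a phenyl ring, and C7 bears an isopropyl group, whose central carbon carries one hydrogen and two methyl groups. The right-hand side is the single molecule `CC(C)[C:7]1=[C:5](c2ccccc2)[C@:1]1([F:6])[F:8]`. The step drawn here, read from left to right, is an addition of a singlet carbene to an alkyne (a cyclopropene forms). Two bonds are new on the product side, C1-C7 and C1-C5. C1 is joined there to both former alkyne carbons. The new ring of the product has three atoms. The bond C7-C5, triple in the alkyne, is drawn double in that ring. No bond is gone: the two molecules of the left side are held whole in the one molecule of the right side, with no atom lost. C1 carries two bonds in the carbene and four in the product. Only the level of the energy changes: the geometries are those of B3LYP-D3(BJ)/def2-SVP; by reaction energy is meant the difference between the separate, relaxed molecules of the two sides; all energies are electronic energies in the gas phase. This step's reaction energy is -55.0 kcal/mol at M06-2X/def2-TZVP and -52.2 kcal/mol at ωB97M-V/def2-TZVP; the shift is +2.8 kcal/mol. Over 239 counted steps of this class, the median shift is +2.7 kcal/mol and eight of ten fall between +1.9 kcal/mol and +3.4 kcal/mol; this step is among those counted and lies inside that span. For a further step of this class, the class's rule gives its reaction energy at ωB97M-V/def2-TZVP as the one at M06-2X/def2-TZVP plus 2.7 kcal/mol, allowing 0.8 kcal/mol (how far the span above reaches from its median); that margin is on the change of level alone. This step by the rule: -55.0 kcal/mol plus 2.7 kcal/mol comes to -52.3 kcal/mol, against -52.2 kcal/mol at ωB97M-V/def2-TZVP; 0.1 kcal/mol apart, inside the margin.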